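In `CC[N+:3](=[CH2:1])[O-:5].CN(C)C(=O)[C:8]#[N:4]>>CC[N:3]1[CH2:1][N:4]=[C:8](C(=O)N(C)C)[O:5]1`, two bonds have to be made, C1-N4 and O5-C8, and none has to be broken outright. As drawn, from left to right, this step is a 1,3-dipolar cycloaddition of a nitrone to a cyano group. The nitrone `[CH2:1]=[N+:3]([O-:5])CC` is built round N3, which carries a formal positive charge. It holds an ethyl group, the methylene carbon C1 by a double bond, and O5, which carries a formal negative charge. C1 bears two hydrogens. The other reactant, `CN(C)C(=O)[C:8]#[N:4]`, has a cyano group whose carbon C8 is bonded to the carbonyl carbon of a dimethylamide group, and whose nitrogen N4 is a bare end with nothing else on it. C1-N3 drops to a single bond, and N4-C8, drawn as a triple bond in the reactant, is drawn as a double bond in the product `CC[N:3]1[CH2:1][N:4]=[C:8](C(=O)N(C)C)[O:5]1`. That product is a ring of five atoms, N3, C1, N4, C8 and O5, with no formal charge on N3 or O5. Every structure stays as optimised in the gas phase; a solvent model changes the energy alone; one level serves throughout, B3LYP-D3(BJ)/def2-SVP, and the energies are electronic; every barrier is taken from the separated molecules. The barrier of this step is 5.4 kcal/mol in the gas phase, 9.4 kcal/mol in a conductor-like polarizable continuum model of acetonitrile; that makes a shift of +4.0 kcal/mol. In the class as counted, 56 steps, the barrier shifts by a median of +4.1 kcal/mol, in eight of ten steps by +1.6 kcal/mol to +6.2 kcal/mol; this step is one of the counted; it lies within that span. If a further step of this class is in question, to get the barrier in the conductor-like model of acetonitrile, add 4.1 kcal/mol to the one in the gas phase, the margin being 2.5 kcal/mol (so far does the span reach from its median); such a margin leaves the continuum model's own error aside; more than half of the median shift is margin here (2.5 kcal/mol of 4.1 kcal/mol): the direction carries to a further step, the size much less so. On the present step 5.4 kcal/mol plus 4.1 kcal/mol comes out at 9.5 kcal/mol; the calculation in the conductor-like model of acetonitrile gives 9.4 kcal/mol; the two lie 0.1 kcal/mol apart, inside the margin; without the 4.1 kcal/mol of the rule the gap is 4.0 kcal/mol.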